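`[H]/N=[C:2](\[NH2:3])[CH:7](C)[C:9](C)=O`

Four atoms make the ring at the saddle point: C9, N3, C2 and C7. Everything that changes in this step changes along the edges of that ring, so I start there and work outward.

The starting molecule is `[H]/N=[C:2](\[NH2:3])[CH:7](C)[C:9](C)=O`. C2 is the amidine carbon: it carries the imine nitrogen, the amino nitrogen N3 and the carbon C7. C7 carries a methyl group, a hydrogen and the acetyl carbon C9. So N3 and C9 are not bonded at the start, yet each sits one atom away from the C7-C2 link. Bring N3 across to C9 and the ring is complete.

Reading the products tells me what the ring does. In `C[C:9](=O)[NH2:3]` the amino nitrogen sits on the acetyl carbon, so C9-N3 forms. For that fragment to leave, C7-C9 breaks and C2-N3 breaks. What stays is `C[CH:7]=[C:2]=N`, in which C7-C2 rises to a double bond. One bond made, two broken, one raised in order, all in the same step: `[H]/N=[C:2](\[NH2:3])[CH:7](C)[C:9](C)=O>>C[CH:7]=[C:2]=N.C[C:9](=O)[NH2:3]`.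

Note to self on how the energies were obtained: the saddle point and the minima on both sides were optimised at B3LYP-D3(BJ)/def2-SVP, and each of the other levels is a single point on those geometries. Convention for these notes: energies are given in electronic energy at B3LYP-D3(BJ)/def2-SVP in the gas phase, unless something else is named, and a barrier is counted from the minimum at the reactant end of the path.

Open questions before I look at anything. How high is the climb to a four-membered ring like this at the geometry's own level? How far does that number move when only the dispersion correction is left out? How far with the two levels that use the other basis set? And does the energy difference between the two ends of the path move along?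

Barriers. The geometry's own level gives a 66.0 kcal/mol barrier in electronic energy above the minimum at the reactant end of the path at B3LYP-D3(BJ)/def2-SVP in the gas phase. Across the whole list, the barrier in electronic energy above the minimum at the reactant end of the path in the gas phase, always with the saddle point and the minima on both sides as optimised at B3LYP-D3(BJ)/def2-SVP, comes to 66.0 kcal/mol at B3LYP-D3(BJ)/def2-SVP, 67.6 kcal/mol at B3LYP/def2-SVP, 67.7 kcal/mol at M06-2X/def2-TZVP and 69.4 kcal/mol at ωB97M-V/def2-TZVP.

Reaction energies, same order of levels. The calculation gives a reaction energy in electronic energy between the minima at the two ends of the path at B3LYP-D3(BJ)/def2-SVP in the gas phase that comes to 21.5 kcal/mol. Next comes a reaction energy in electronic energy between the minima at the two ends of the path at B3LYP/def2-SVP//B3LYP-D3(BJ)/def2-SVP in the gas phase that comes to 18.9 kcal/mol. Then there is a reaction energy in electronic energy between the minima at the two ends of the path at M06-2X/def2-TZVP//B3LYP-D3(BJ)/def2-SVP in the gas phase that comes to 21.3 kcal/mol. The fourth value is a reaction energy in electronic energy between the minima at the two ends of the path at ωB97M-V/def2-TZVP//B3LYP-D3(BJ)/def2-SVP in the gas phase that comes to 22.4 kcal/mol.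

Now the shifts of the barrier, again in that order. Set against B3LYP-D3(BJ)/def2-SVP, B3LYP/def2-SVP//B3LYP-D3(BJ)/def2-SVP raises the barrier, counted from the minimum at the reactant end of the path, by 1.6 kcal/mol, both in electronic energy in the gas phase. Set against B3LYP-D3(BJ)/def2-SVP, M06-2X/def2-TZVP//B3LYP-D3(BJ)/def2-SVP raises the barrier, counted from the minimum at the reactant end of the path, by 1.8 kcal/mol, both in electronic energy in the gas phase. Set against B3LYP-D3(BJ)/def2-SVP, ωB97M-V/def2-TZVP//B3LYP-D3(BJ)/def2-SVP raises the barrier, counted from the minimum at the reactant end of the path, by 3.4 kcal/mol, both in electronic energy in the gas phase.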